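A: Start with what the forecaster could see. It had the two drawn structures, `Cc1[cH:7][n:8]n(C)c1` and `Cc1[c-][nH]n(C)[cH+]1`, the list of bonds that change, and the method to be used. It had no energy, no length and no bond order from the calculation.

B: And what do the drawings alone say?

A: The ring has five atoms, two of them neighbouring nitrogens. One nitrogen bears a methyl group, the other is N8. C7 sits next to N8 and carries H7. A second methyl group stands on the ring carbon next to C7. In the step C7-H7 breaks and N8-H7 forms. C7, N8 and H7 make a ring of three atoms at the transition state. The product is drawn with a negative formal charge on C7.

B: How did the forecaster reason from there toward a barrier?

A: The forecaster reasoned that the product, with its hydrogen on nitrogen beside a formally anionic carbon, would be much less stable than the neutral ring. It expected the two methyl groups to do nothing for the charge on that carbon. The forecaster argued that a strong bond from ring carbon to hydrogen would have to be given up inside a tight three-membered bridge. It therefore expected a very costly shift.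

B: And the look of the transition state?

A: The forecaster inferred that a step so costly in energy should have its transition state on the product side. It pictured the bond from carbon to hydrogen as considerably stretched, and it expected the new bond from nitrogen to hydrogen to be already short.

B: Geometry, then. Where does H7 start and where does it end?

A: The calculation gives C7-H7 measuring 1.09 Å at the reactant end of the path, and it gives N8-H7 measuring 1.01 Å at the product end of the path. At the saddle point it finds 1.19 Å for N8-H7 and 1.37 Å for C7-H7 at the transition state.

B: Lengths are one yardstick. What about bond orders?

A: A word on terms: by bond order is meant the Wiberg bond order in the IAO basis, by charge the IAO charge, at B3LYP-D3(BJ)/def2-SVP. The calculation gives N8-H7 with a bond order of 0.50 at the transition state and C7-H7 with a bond order of 0.38. On progress, N8-H7 has covered 57% of the way to its product bond order, and C7-H7 has covered 61% of the way to its product bond order.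

B: Does either bond run away from the other?

A: C7-H7 and N8-H7 are about equally far along at the transition state. The calculation also gives a synchronicity of 0.97 at the transition state, and the path runs in one stage.

B: Do the charges move while H7 crosses?

A: For the carbon the calculation gives C7 with a charge of -0.08 e at the reactant end of the path and then C7 with a charge of -0.25 e at the transition state. For the hydrogen it gives H7 with a charge of 0.14 e at the reactant end of the path and H7 with a charge of 0.28 e at the transition state.

B: Now the energies. What is the convention?

A: Throughout, the level is ωB97M-V/def2-TZVP//B3LYP-D3(BJ)/def2-SVP in the gas phase and the energies are given in electronic energy, unless something else is named; a barrier is counted from the minimum at the reactant end of the path. The calculation gives a barrier of 79.9 kcal/mol in electronic energy above the minimum at the reactant end of the path at ωB97M-V/def2-TZVP//B3LYP-D3(BJ)/def2-SVP in the gas phase.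

B: And the product end?

A: There the calculation gives a reaction energy of 48.7 kcal/mol in electronic energy between the minima at the two ends of the path at ωB97M-V/def2-TZVP//B3LYP-D3(BJ)/def2-SVP in the gas phase.

B: Then take the guesses one by one. The height of the climb?

A: On that item, the blind forecast of 68.0 kcal/mol for the barrier in electronic energy above the minimum at the reactant end of the path at ωB97M-V/def2-TZVP//B3LYP-D3(BJ)/def2-SVP in the gas phase came out 11.9 kcal/mol too low.

B: The place of the saddle point along the path?

A: Here the blind forecast that the transition state would be late does not hold: this is a central transition state.

B: The two contacts of H7?

A: For the bond to nitrogen, the blind forecast of 1.28 Å for N8-H7 at the transition state came out 0.09 Å too long, which counts as a hit.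

B: And for the bond to carbon?

A: There the forecast of 1.38 Å for C7-H7 came out 0.01 Å too long, which counts as a hit.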